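Which bonds change in the step `O=[N+]([O-])c1ccc([C:1]#[CH:6])cc1.C[S:4][OH:9]>>C[S@:4]([C:1](c1ccc([N+](=O)[O-])cc1)=[CH2:6])=[O:9]`, and how high is its barrier? In the alkyne `O=[N+]([O-])c1ccc([C:1]#[CH:6])cc1`, C1 and C6 are the two carbons of the triple bond: C1 bears a benzene ring with a nitro group in the para position, and C6 bears one hydrogen. In the sulfenic acid `C[S:4][OH:9]`, S4 bears a methyl group and O9, and O9 bears H9. The step drawn here, read from left to right, is a syn addition of a sulfenic acid to an alkyne over five centres, giving the vinyl sulfoxide. The O9-H9 bond breaks, and H9 is taken up by the terminal carbon, where the C6-H9 bond forms. At the other alkyne carbon, the C1-S4 bond forms. In the product `C[S@:4]([C:1](c1ccc([N+](=O)[O-])cc1)=[CH2:6])=[O:9]`, C6 is a methylene end with two hydrogens, double-bonded to C1, which bears the nitrophenyl ring and S4 on the same carbon. S4 now bears the methyl group, C1 and O9, with the sulfur-oxygen bond drawn double and the sulfur drawn with a defined configuration. Counted from the separated molecules: electronic energies, gas phase, geometries from B3LYP-D3(BJ)/def2-SVP throughout. The barrier of this step: 6.2 kcal/mol at B3LYP-D3(BJ)/def2-SVP; 7.8 kcal/mol at B3LYP-D3(BJ)/def2-TZVP; the move, +1.6 kcal/mol. Computed alike, 338 steps of its class show a median move of +1.7 kcal/mol; eight of ten of those steps lie between +1.2 kcal/mol and +2.8 kcal/mol: this step lies inside that span. The barrier at B3LYP-D3(BJ)/def2-TZVP of a next step computed alike is estimated by its barrier at B3LYP-D3(BJ)/def2-SVP with the class's median added, give or take 1.1 kcal/mol: for eight of ten or more of the counted steps the allowance was enough. The bare distance between this step's two barriers is 1.6 kcal/mol; the class's median added gives a sum of 7.9 kcal/mol, 0.1 kcal/mol away: within the allowance. This step is itself among the 338 steps counted.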